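`C[N-:1][N+:3]#[C:2]C(F)(F)F.C/[CH:7]=[CH:8]\OC(F)(F)F`

The ring in which the bonds change has five atoms, N1, N3, C2, C8 and C7, and the reaction that closes it is `C[N-:1][N+:3]#[C:2]C(F)(F)F.C/[CH:7]=[CH:8]\OC(F)(F)F>>C[N:1]1[N:3]=[C:2](C(F)(F)F)[C@@H:8](OC(F)(F)F)[C@H:7]1C`. The step drawn here, read from left to right, is a 1,3-dipolar cycloaddition of a nitrile imine to an alkene. Partner A is `C[N-:1][N+:3]#[C:2]C(F)(F)F`, which bears N1, C2 and N3, and partner B is `C/[CH:7]=[CH:8]\OC(F)(F)F`, which bears C7 and C8.

What does the drawing demand? Two bonds form, C2-C8 and N1-C7, and none of the drawn bonds breaks. In the same step C8-C7 drops to a single bond and C2-N3 drops to a double bond. Which groups sit on the reacting atoms? C2 carries a trifluoromethyl group, N1 a methyl group, C8 a trifluoromethoxy group and C7 a methyl group. Each atom that enters a new bond thus bears one substituent. The drawing leaves three matters open: how long the new bonds are at the saddle point, whether one of them runs ahead of the other, and how high the climb to that saddle point is.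

Start with the geometry. The optimised saddle point, with a single imaginary frequency of 327i cm-1, has lengths of 2.29 Å for C2-C8 and 2.43 Å for N1-C7 at the transition state. The path ends with a C2-C8 distance of 1.51 Å at the product end of the path and an N1-C7 distance of 1.47 Å.

Progress along a bond needs a measure: by bond order is meant the Wiberg bond order in the IAO basis, by charge the IAO charge, at B3LYP-D3(BJ)/def2-SVP. How far, then, has each new bond come? The saddle point has a C2-C8 bond order of 0.25 at the transition state and an N1-C7 bond order of 0.20. C2-C8 has covered 25% of the way to its product bond order, and N1-C7 has covered 21% of the way to its product bond order. Does one of the two run ahead? C2-C8 and N1-C7 are about equally far along at the transition state, with a synchronicity of 0.90 at the transition state.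

Where does this structure lie between the two ends? On average the two forming bonds stand at 23% of their change in bond order at the transition state, and the saddle point is early. The double bond of partner B stands there at a C8-C7 bond order of 1.64 at the transition state. Is there an intermediate on the way? The path has a single stage.

Which orbital pair lies closer across the two partners? In the calculation, the gap from the HOMO of partner B to the LUMO of partner A at B3LYP-D3(BJ)/def2-SVP, 5.5 eV, is smaller than the gap from the HOMO of partner A to the LUMO of partner B at B3LYP-D3(BJ)/def2-SVP, 7.2 eV. Has charge passed from one partner to the other at the saddle point? The structure carries a net charge of 0.00 e on partner A at the transition state and a net charge of 0.00 e on partner B at the transition state.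

How high is the climb? Unless something else is named, barriers are counted from the complex of the two partners and given in electronic energy with zero-point energy, in the gas phase, at ωB97M-V/def2-TZVP//B3LYP-D3(BJ)/def2-SVP. The calculation gives a barrier of 13.9 kcal/mol at ωB97M-V/def2-TZVP//B3LYP-D3(BJ)/def2-SVP in the gas phase, in electronic energy with zero-point energy, above the complex of the two partners.

Where does the step end? The closed ring comes out with a -64.4 kcal/mol reaction energy at ωB97M-V/def2-TZVP//B3LYP-D3(BJ)/def2-SVP in the gas phase, in electronic energy with zero-point energy, between the minima at the two ends of the path.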